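`O=[C:5]=[CH:6]Cl.COC(=O)OC[CH:7]=[O:3]`

Two bonds have to be made: C6-C7 forms between the end carbon of the ketene and the formyl carbon of the aldehyde, and C5-O3 forms between the central carbon of the ketene and the formyl oxygen. No bond breaks outright: C6-C5 drops to a single bond, and C7-O3 drops to a single bond. The first partner is chloroketene, `O=[C:5]=[CH:6]Cl`. Its central carbon, C5, carries a terminal oxygen atom through a double bond, and that oxygen stays outside the list of changing bonds. Its end carbon, C6, bears one chlorine atom and one hydrogen atom. The second partner is the aldehyde `COC(=O)OC[CH:7]=[O:3]`. Its formyl group consists of C7, O3 and one hydrogen atom, and C7 is bonded to a methylene carbon. That methylene carbon is attached through an oxygen atom to a methyl carbonate group, whose carbonyl group and methoxy end lie away from the atoms that react. The product, `COC(=O)OC[C@H:7]1[C@@H:6](Cl)[C:5](=O)[O:3]1`, is a cyclic ester. Its ring has four atoms: three carbons and one oxygen. Going round the ring, O3 is joined to C5, C5 to C6, C6 to C7, and C7 back to O3. C5 keeps its oxygen as the carbonyl oxygen of the ester, outside the ring. C6 keeps its chlorine and its hydrogen. C7 keeps its hydrogen and its methylene carbon, so the whole carbonate side chain hangs from the ring at C7, with its own atoms unchanged. The chlorine and the side chain therefore stand on neighbouring ring carbons, and the drawn product specifies the configuration at both. The whole change, with its labels, is `O=[C:5]=[CH:6]Cl.COC(=O)OC[CH:7]=[O:3]>>COC(=O)OC[C@H:7]1[C@@H:6](Cl)[C:5](=O)[O:3]1`. This reaction's class has a card, which rests on 30 reactions of our own computing; each is, as drawn, a [2+2] cycloaddition of a ketene with a carbonyl compound to a beta-lactone, and has a path that joins its two ends; all of them pair a monosubstituted ketene with an aliphatic aldehyde, vary in the group on the ketene's end carbon and in the group on the methylene carbon beside the formyl group, and have a halogen and a group bound through O, N, S or Se as their varied groups. A barrier counts from the separated molecules; all energies are electronic, at ωB97M-V/def2-TZVP//B3LYP-D3(BJ)/def2-SVP in the gas phase. Eight of ten barriers of the card lie between 10.9 kcal/mol and 19.7 kcal/mol; the median is 16.5 kcal/mol. The card's test on itself: each member is left out in turn and given the median of the others; the mean absolute error is 3.2 kcal/mol, and 40% of the estimates lie within two kcal/mol. Left out in its turn, this reaction is given 16.2 kcal/mol. The calculation gives a barrier of 17.5 kcal/mol. This barrier lies inside the span in which eight of ten of the card's barriers lie. The estimate came out 1.3 kcal/mol too low, a miss smaller than the card's mean error of 3.2 kcal/mol. At the saddle point, C6-C7 measures 2.22 Å to 2.50 Å in eight of ten of the card's reactions, 2.35 Å by the card's estimate and 2.19 Å in the calculation; C5-O3 measures 1.63 Å to 1.90 Å in eight of ten of the card's reactions, 1.78 Å by the card's estimate and 1.90 Å in the calculation. By how far its bonds have changed, this is an early transition state.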